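In the azide `COC(=O)C[N:3]=[N+:2]=[N-:8]`, N3 carries a methylene group that links it to the ester group, N2 stands in the middle of the chain, and N8 is the terminal nitrogen with no substituent. In the alkyne `c1cc([C:9]#[CH:1])co1`, C9 carries the furan ring and C1 carries a hydrogen atom. Two new bonds must form between these partners, and a five-membered ring closes. The azide can lie across the triple bond in two ways. The substituted carbon at terminal nitrogen path joins N3 to C1 and N8 to C9: `COC(=O)C[N:3]=[N+:2]=[N-:8].c1cc([C:9]#[CH:1])co1>>COC(=O)C[n:3]1[n:2][n:8][c:9](-c2ccoc2)[cH:1]1`. The substituted carbon at substituted nitrogen path joins N3 to C9 and N8 to C1: `COC(=O)C[N:3]=[N+:2]=[N-:8].c1cc([C:9]#[CH:1])co1>>COC(=O)C[n:3]1[n:2][n:8][cH:1][c:9]1-c1ccoc1`. In the product `COC(=O)C[n:3]1[n:2][n:8][cH:1][c:9]1-c1ccoc1`, the methylene group and the furan ring stand on adjacent ring atoms, N3 and C9. In the product `COC(=O)C[n:3]1[cH:1][c:9](-c2ccoc2)[n:8][n:2]1`, the same two atoms are separated by C1. N2 stands between N3 and N8 in both rings.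

From these structures one would expect two influences on the orientation. The forecaster reasoned that adjacent substituents would force the azide chain and the furan ring to twist out of the way, at a cost in distortion energy. The forecaster argued that the ester group would lower the azide orbitals through the methylene group. It reasoned that the azide acceptor orbital would then pair with the alkyne donor orbital. The acceptor orbital was mistakenly thought to be weighted toward N3, though in an azide it is weighted toward the terminal nitrogen, N8; the donor orbital was thought to be weighted toward C1. On that basis, the forecaster judged that pairing N3 with C1 would be the better electronic match. The forecaster expected that the substituted carbon at terminal nitrogen path would have the lower barrier.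

Here the level is ωB97M-V/def2-TZVP//B3LYP-D3(BJ)/def2-SVP in the gas phase, energies are told in electronic energy and a barrier is measured from the separated molecules, save where something else is named. On the two barriers, the blind forecast that the substituted carbon at terminal nitrogen path would have the lower barrier does not hold: the barrier in electronic energy above the separated molecules at ωB97M-V/def2-TZVP//B3LYP-D3(BJ)/def2-SVP in the gas phase on the substituted carbon at substituted nitrogen path, 18.9 kcal/mol, and that on the substituted carbon at terminal nitrogen path, 19.5 kcal/mol, are about the same. The barrier in electronic energy above the separated molecules at ωB97M-V/def2-TZVP//B3LYP-D3(BJ)/def2-SVP in the gas phase of the substituted carbon at terminal nitrogen path and that of the substituted carbon at substituted nitrogen path lie 0.6 kcal/mol apart, which counts as about the same. The substituted carbon at substituted nitrogen path and the substituted carbon at terminal nitrogen path lie too close to name a winner.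

The saddle points come next. At the transition state of the substituted carbon at terminal nitrogen path, the reacting atoms form a ring of five atoms. For the description of these structures, by bond order is meant the Wiberg bond order in the IAO basis, by charge the IAO charge, at B3LYP-D3(BJ)/def2-SVP. The transition state is early in both paths. The two paths are about the same in the mean share of their change in bond order that the two forming bonds have made, the charge on N3 and the charge on N8, all at the transition state. Bond by bond, at the transition state of the substituted carbon at terminal nitrogen path, N3-C1 and N8-C9 are about equally far along, with a synchronicity of 0.95 at the transition state of the substituted carbon at terminal nitrogen path. The opposite orientation gives a parallel account: N8-C1 and N3-C9 are about equally far along at the transition state of the substituted carbon at substituted nitrogen path, with a synchronicity of 0.90 at the transition state of the substituted carbon at substituted nitrogen path.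

The alkyne carbons can be followed through the same two structures. One orientation shows a charge of -0.20 e on C1 at the transition state of the substituted carbon at terminal nitrogen path beside a charge of -0.05 e on C9. The opposite orientation puts a charge of -0.20 e on C1 at the transition state of the substituted carbon at substituted nitrogen path beside a charge of -0.01 e on C9.

For the two ring products, the reaction energy in electronic energy between the separate, relaxed molecules of the two sides at ωB97M-V/def2-TZVP//B3LYP-D3(BJ)/def2-SVP in the gas phase on the substituted carbon at substituted nitrogen path, -74.8 kcal/mol, and that on the substituted carbon at terminal nitrogen path, -74.5 kcal/mol, are about the same. The optimised structures also give a second pair of barriers, starting with a 12.8 kcal/mol barrier in electronic energy above the separated molecules at B3LYP-D3(BJ)/def2-SVP in the gas phase on the substituted carbon at substituted nitrogen path. Beside it stands a 13.8 kcal/mol barrier in electronic energy above the separated molecules at B3LYP-D3(BJ)/def2-SVP in the gas phase on the substituted carbon at terminal nitrogen path.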